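`CC(C)/[CH:7]=[S+:2]/[O-:6].FC(F)(F)[C:9]#[CH:8]>>CC(C)[C@H:7]1[S:2][O:6][CH:8]=[C:9]1C(F)(F)F`

`COC(OC)/[CH:7]=[S+:2]/[O-:6].FC(F)(F)[C:9]#[CH:8]>>COC(OC)[C@H:7]1[S:2][O:6][CH:8]=[C:9]1C(F)(F)F`

Each of the two reactions drawn here, read from left to right, is a 1,3-dipolar cycloaddition of a sulfine (a thiocarbonyl oxide) to an alkyne.

The isopropyl member and the dimethoxymethyl member share the same alkyne and the same sulfine core. The alkyne is a terminal one: C8 carries a hydrogen, C9 carries the trifluoromethyl group, and a triple bond joins the two. In the sulfine, C7 is double-bonded to S2, S2 holds O6, and the drawing puts a plus charge on S2 and a minus charge on O6. C7 also carries one hydrogen. In both members two new bonds form, C7-C9 and O6-C8, and no bond breaks apart. The C7-S2 double bond drops to a single bond, and the C9-C8 triple bond is left as a double bond. The one group that changes is the other substituent on C7: an isopropyl group in the isopropyl member, and in the dimethoxymethyl member a carbon bearing two methoxy groups and a hydrogen. This group sits directly on C7, an atom that gains a bond. Each product is a neutral ring of five atoms, running C7, S2, O6, C8, C9 and back to C7, with the double bond between C8 and C9.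

Two barriers that lie 1.0 kcal/mol or less apart count as too close to call; the numbers compared are electronic energies in the gas phase; no structure is optimised anew for either level: the geometries are those of B3LYP-D3(BJ)/def2-SVP; the two barriers have the same kind of zero: the separated molecules.

At B3LYP-D3(BJ)/def2-SVP the barrier is 5.0 kcal/mol for the isopropyl member and 5.1 kcal/mol for the dimethoxymethyl member: the two lie 0.1 kcal/mol apart, too close to call.

At ωB97M-V/def2-TZVP the calculation gives 16.2 kcal/mol for the isopropyl member and 17.4 kcal/mol for the dimethoxymethyl member; the gap is 1.2 kcal/mol, and the lower barrier is the isopropyl member's.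

The barriers move by +11.2 kcal/mol for the isopropyl member and by +12.3 kcal/mol for the dimethoxymethyl member between B3LYP-D3(BJ)/def2-SVP and ωB97M-V/def2-TZVP; the gap, the dimethoxymethyl member's barrier less the isopropyl member's, goes from +0.1 kcal/mol to +1.2 kcal/mol: a move of 1.1 kcal/mol.

Among 562 counted pairs that 457 reactions of the class form, a single barrier moves by a median of 10.3 kcal/mol, the gap of a pair by a median of 0.5 kcal/mol, signs left aside; eight of ten gaps stay within 1.1 kcal/mol; of the 276 pairs whose gap is called at B3LYP-D3(BJ)/def2-SVP, the order at ωB97M-V/def2-TZVP is the same in 214, the reverse in none and too close to call in 62; the count takes in this pair too.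

When a further pair of the class is taken up, the gap at ωB97M-V/def2-TZVP is estimated as the gap at B3LYP-D3(BJ)/def2-SVP, plus or minus 1.1 kcal/mol in eight cases of ten; a barrier by itself moves by 10.3 kcal/mol in the median, at least twice as far as a gap (0.5 kcal/mol); what is counted is what the change of level does to a pair's gap, not the error of either level.

Here the gap moves by 1.1 kcal/mol, which is within the allowance of 1.1 kcal/mol; too close to call at B3LYP-D3(BJ)/def2-SVP, the pair's order is called at ωB97M-V/def2-TZVP: the isopropyl member has the lower barrier.

How often such an estimate holds was counted on some computed cases of the class; for further cases it may hold less often.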